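`C/[CH:5]=[C:6](/[OH:9])[C:8](=O)ON`

Student: How high is the barrier when the carbonyl carbon C8 hops from C6 to C5 in this enol, and what does the saddle point look like?

Tutor: Let us begin where somebody begins who has only the drawings. The forecaster thought at once of a shift of an acyl group from one end of a carbon-carbon double bond to the other. The starting molecule is `C/[CH:5]=[C:6](/[OH:9])[C:8](=O)ON`, and what comes out is `[H]/[O+:9]=[C-:6]\[CH:5](C)[C:8](=O)ON`. Read the drawings atom by atom. C6 carries the hydroxyl oxygen O9 and the carbonyl carbon C8, and it is doubly bonded to C5, which carries a methyl group and one hydrogen. In the product C8 sits on C5, and the bond between C5 and C6 has dropped to a single bond. As drawn, C6 has a formal negative charge and O9 a formal positive charge, and the two are joined by a double bond. The reacting carbons C5, C6 and C8 make a ring of three atoms at the saddle point.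

From here the forecaster reasoned toward the energy. It reasoned that the product is a carbene-like species and should lie well above the conjugated enol ester. The forecaster judged that C8 could accept the electron pair pushed toward it by the double bond, and it thought that the hydroxyl group would help by steadying the emerging carbene centre. Even so, a carbonyl carbon bridging two carbons in so small a ring was expected to cost a great deal. The forecaster concluded that the barrier should exceed what pericyclic reactions or hydrogen shifts usually ask.

Then the geometry. The forecaster argued that a product so high in energy should pull the transition state toward itself, so that the saddle point would come late. It pictured the new link from C8 to C5 as the shorter of the two contacts, and it expected the departing link from C8 to C6 to be stretched further.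

Now to the calculation, and to the geometry before anything else. At the start the optimised structure has C8-C6 measuring 1.49 Å at the reactant end of the path, an ordinary single bond between the two carbons. At the other end of the migration we find C8-C5 measuring 1.50 Å at the product end of the path. Between these two minima, the path runs in one stage. At the top of that path, the bond being made shows up as C8-C5 measuring 1.73 Å at the transition state. On this distance, the forecast of 1.80 Å for C8-C5 is 0.07 Å longer than the calculated value and counts as a hit. The bond being given up appears as C8-C6 measuring 1.77 Å. The forecast of 2.05 Å for C8-C6 is 0.28 Å longer than the calculated value.

Lengths tell only part of what a bond is doing, and bond orders tell the rest. A word on what they mean here: bond orders are Wiberg bond orders in the IAO basis and charges are IAO charges, at B3LYP-D3(BJ)/def2-SVP. The migrating carbon is tied to both neighbours, with a C8-C5 bond order of 0.58 at the transition state and a C8-C6 bond order of 0.53. The other two bonds of the reacting set can be read in the same way: the saddle point has a C6-C5 bond order of 1.26 and a C6-O9 bond order of 1.28. Expressed as progress, C8-C5 has made 59% of its change in bond order, and C8-C6 has made 49% of its change in bond order. For the pair, on average the two forming and breaking bonds stand at 54% of their change in bond order. As to where the saddle point lies along the path, the blind forecast that the transition state would be late does not hold: the transition state is central.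

You may also ask whether charge moves during the hop. C8 carries 0.48 e on C8 at the reactant end of the path and 0.48 e on C8 at the transition state. For C6 the pair of values is 0.14 e on C6 at the reactant end of the path and 0.05 e on C6 at the transition state.

That leaves your question about the height. One convention must be stated beforehand: unless something else is named, an energy here is an electronic energy at ωB97M-V/def2-TZVP on geometries from B3LYP-D3(BJ)/def2-SVP in the gas phase, and a barrier is counted from the minimum at the reactant end of the path. The two minima are separated by a reaction energy of 40.3 kcal/mol in electronic energy between the minima at the two ends of the path at ωB97M-V/def2-TZVP//B3LYP-D3(BJ)/def2-SVP in the gas phase. The climb to the three-membered saddle point comes out as a barrier of 66.2 kcal/mol in electronic energy above the minimum at the reactant end of the path at ωB97M-V/def2-TZVP//B3LYP-D3(BJ)/def2-SVP in the gas phase. Set against that figure, the blind forecast of 58.0 kcal/mol for the barrier in electronic energy above the minimum at the reactant end of the path at ωB97M-V/def2-TZVP//B3LYP-D3(BJ)/def2-SVP in the gas phase lies 8.2 kcal/mol under the calculated value.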